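Which bonds have to be made and broken in `COc1cccc([S@@H+:1][Si-:3](C)C)c1>>COc1cccc([S:1][SiH:3](C)C)c1`?

The step drawn here, read from left to right, is a shift of a hydrogen from sulfur to silicon in the Lewis adduct of a silylene with a single thiol molecule, the second half of the insertion into the S-H bond, computed in the gas phase.

One bond forms and one breaks. Si3-H1 is the new bond on the product side, and S1-H1 is gone from it. H1 is the atom that changes its partner.

What is the molecule on the left? `COc1cccc([SH+:1][Si-:3](C)C)c1` is a single species with two opposite formal charges on neighbouring atoms: the plus charge stands on S1 and the minus charge on Si3. Its benzene ring carries a methoxy group meta to the sulfur.

What is the molecule on the right? `COc1cccc(S[SiH](C)C)c1` is an aryl dimethylsilyl sulfide, and it carries no formal charge on any atom.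

What sits at the two reacting atoms? S1 has three bonds on the left, is drawn there as a stereocentre, and has two bonds on the right, where it is no stereocentre. Si3 bears two methyl groups, has three bonds on the left and has four on the right, the fourth being the one to the former H1.

How many molecules stand on each side? One stands on the left and one on the right.

Everything here is at B3LYP-D3(BJ)/def2-SVP in the gas phase, the geometries and harmonic frequencies too; both reaction energies are taken between the reactant and the product, each at its lowest located minimum, the reactant side's energy being taken off the product side's; throughout this class one molecule becomes another; the free energies refer to 298.15 K and to ideal gases at 1 atm each; by the entropy term is meant minus the temperature times the step's change of entropy: plus where entropy falls, minus where it rises. The electronic reaction energy of this step, -55.8 kcal/mol, becomes -54.2 kcal/mol in free energy: the correction amounts to +1.6 kcal/mol. The entropy term alone comes to +0.9 kcal/mol: as many molecules leave as entered, and what changes is mostly vibration; zero-point energy and thermal enthalpy make up the other +0.7 kcal/mol of the correction. Over all 17,607 computed steps in which one molecule becomes another, whatever their class, none larger than 26 non-hydrogen atoms, the median correction is +0.1 kcal/mol, four in five from -1.6 kcal/mol to +3.1 kcal/mol; for any such step of a class not counted here the rule by the count of molecules lets the electronic reaction energy stand as the estimate; margin 3.0 kcal/mol. Within the class, over 141 counted steps, the correction has its median at +1.3 kcal/mol; +0.5 kcal/mol to +2.2 kcal/mol holds four of five; the step told here stands inside that range. With the class known, add 1.3 kcal/mol to a further step's electronic reaction energy to get the one in free energy, with a margin of 0.9 kcal/mol, and at least four in five of the counted corrections lie that near the median; neither margin says how accurate a reaction energy is at this level: each measures the spread of the correction; this class's margin exceeds half of its median correction (0.9 kcal/mol against 1.3 kcal/mol): four in five counted steps are corrected the same way, by anything from +0.5 kcal/mol to +2.2 kcal/mol, so the class's rule gives the sign rather than the amount. This step by the count of molecules: -55.8 kcal/mol unchanged, against -54.2 kcal/mol from the calculation, a gap of 1.6 kcal/mol, inside the count's margin of 3.0 kcal/mol. By the class's rule the estimate is -55.8 kcal/mol plus 1.3 kcal/mol, or -54.5 kcal/mol: a gap of 0.3 kcal/mol to the computed -54.2 kcal/mol, inside that rule's margin of 0.9 kcal/mol; the nearer estimate is the class's.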